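The ring where the bonds change, five reacting atoms at the exo transition state, belongs to this reaction: `[CH2:5]=[S+:4][O-:8].C[C:6](C)=[CH:1]C(F)(F)F>>C[C:6]1(C)[O:8][S:4][CH2:5][C@@H:1]1C(F)(F)F`. As drawn, from left to right, this step is a 1,3-dipolar cycloaddition of a sulfine (a thiocarbonyl oxide) to an alkene. Note for later: the sulfine is a chain of three heavy atoms. C5 is a methylene end, drawn double to S4; S4 carries the formal positive charge and also bears O8, which carries the formal negative charge. The alkene has its double bond between C1 and C6. C6 bears two methyl groups; C1 bears one hydrogen and the trifluoromethyl group. New bonds: C5-C1 forms between the methylene end and the alkene carbon with the trifluoromethyl group, and O8-C6 forms between the oxygen and the dimethyl carbon. C5-S4 drops to a single bond, and C1-C6 drops to a single bond. The product has a new five-membered ring holding sulfur and oxygen next to each other, with no formal charges left; C1 is now a stereocentre as drawn, bearing C5, C6, the trifluoromethyl group and its hydrogen. Measured from the separated molecules, the two barriers share one level, B3LYP-D3(BJ)/def2-SVP in the gas phase, which also gave geometries and harmonic frequencies; in this class two molecules meet at the saddle point. A barrier with zero-point energy is the electronic barrier plus the change in the energy that vibrations retain at absolute zero. This step's barrier goes from 5.9 kcal/mol in electronic energy to 7.5 kcal/mol with zero-point energy: by +1.6 kcal/mol. Among 491 steps of this class the correction runs from +1.3 kcal/mol to +1.8 kcal/mol in four cases of five, with +1.5 kcal/mol as its median; the step told here lies inside that range. A margin of 0.3 kcal/mol around the electronic barrier plus 1.5 kcal/mol took in at least four in five of these steps: keep it for a further step. Tried on this step: 5.9 kcal/mol and 1.5 kcal/mol add up to 7.4 kcal/mol; the calculation gives 7.5 kcal/mol: 0.1 kcal/mol off, inside the margin. The def2-SVP basis is too small for the bonds of oxidised sulfur. With the geometries unchanged, a better level, ωB97M-V/def2-TZVP, gives this step an electronic barrier of 17.3 kcal/mol.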